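The bonds to be made and broken are those of `COC[NH2+:6][BH3-:1].C1C[C:5](=[O:9])C1>>COC[NH:6][BH2:1].C1C[CH:5]([OH:9])C1`: H6-O9 and H1-C5 form, H6-N6 and B1-H1 break. The step drawn here, read from left to right, is a transfer of two hydrogens from an amine borane to a carbonyl group. The amine borane `[BH3-:1][NH2+:6]COC` has a formal positive charge on N6 and a formal negative charge on B1, and these two atoms are joined to each other. N6 bears H6, a second hydrogen and a methoxymethyl group, and B1 bears H1 and two further hydrogens. The carbonyl partner `[O:9]=[C:5]1CCC1` is cyclobutanone, with a four-membered all-carbon ring. C5 is the ring carbon that carries the double bond to O9, and its two ring neighbours are methylene carbons. C5-O9 drops to a single bond, and in the cyclobutanol `[OH:9][CH:5]1CCC1` C5 bears the former H1 while O9 bears the former H6 as a hydroxyl group. In the other product, `[BH2:1][NH:6]COC`, N6 and B1 carry no formal charge; N6 bears one hydrogen and B1 two. Geometries from B3LYP-D3(BJ)/def2-SVP; on them electronic energies in the gas phase, barriers from the separated molecules. From B3LYP-D3(BJ)/def2-SVP to ωB97M-V/def2-TZVP this step's barrier goes from 2.9 kcal/mol to 8.6 kcal/mol: by +5.7 kcal/mol. Of its class 63 steps are computed alike: for them that move has a median of +5.5 kcal/mol, and eight of ten lie between +5.1 kcal/mol and +6.3 kcal/mol: this step lies inside that span. For a next step computed alike, put the ωB97M-V/def2-TZVP barrier at the B3LYP-D3(BJ)/def2-SVP barrier plus the class's median, allowance 0.8 kcal/mol: no fewer than eight of ten counted steps lay within the allowance. Left as they are, this step's two barriers are 5.7 kcal/mol apart; the sum with the median, 8.4 kcal/mol, is 0.2 kcal/mol off, within the allowance. The 63 steps counted include this step.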